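`CC[C:7]1=[CH:1][CH:3]=[CH:6][C:2](C)(C)[S:4]1`

The ring in this case has six members, one of them sulfur. Two methyl groups sit on C2, the saturated ring carbon, whose neighbours in the ring are S4 and C6. An ethyl group sits on C7, the other ring neighbour of S4. C1, C3 and C6 each carry one hydrogen, and the ring is drawn with double bonds at C1-C7 and C6-C3. C7 and C2 are the two ring carbons bonded to sulfur, and they differ in kind: C7 is part of a ring double bond, while C2 carries two methyl groups and has only single bonds. Sulfur itself carries no substituent and no formal charge on either side.

The step as drawn is `CC[C:7]1=[CH:1][CH:3]=[CH:6][C:2](C)(C)[S:4]1>>CC[C:7](/[CH:1]=[CH:3]\[CH:6]=[C:2](C)C)=[S:4]`. As drawn, from left to right, this step is a six-electron ring opening of a 2H-thiopyran, in which the bond from sulfur to the saturated ring carbon breaks, to an open-chain thiocarbonyl compound with a cis middle double bond.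

On the right-hand side, C7 still carries the ethyl group and now stands doubly bonded to S4; C2 keeps both methyl groups and stands at the end of a chain that runs through C1, C3 and C6. Reading the two drawings against each other, S4-C2 breaks. S4-C7 rises to a double bond, and so do C2-C6 and C3-C1. C6-C3 drops to a single bond, and so does C1-C7.

Two conventions come next. The setting, unless another is named: electronic energy, B3LYP-D3(BJ)/def2-SVP, the gas phase, with a barrier measured from the minimum at the reactant end of the path. Bond orders are Wiberg bond orders in the IAO basis.

The bond to look at along the path is S4-C2, which joins sulfur to the carbon bearing the two methyl groups. At 24% of the stretch of the path in which the bonds change, the electronic energy at B3LYP-D3(BJ)/def2-SVP in the gas phase is 13.5 kcal/mol above the minimum at the reactant end of the path, with S4-C2 at 2.17 Å (bond order 0.79). How far along the stretch does S4-C2 reach the midpoint of its change? S4-C2 has made half of its change by 55% of the stretch of the path in which the bonds change. Where does the transition state lie? The transition state comes at 71% of that stretch. How far has the bond change come at that transition state? Judged by how far the bond change has come at the transition state, 73% (under 40% early, over 60% late), the transition state is late; the per cent of the stretch says where it lies on the way, which is another measure. And how high is the barrier? The climb comes out as a 23.5 kcal/mol barrier in electronic energy above the minimum at the reactant end of the path at B3LYP-D3(BJ)/def2-SVP in the gas phase. Beside it stands a 31.6 kcal/mol barrier in electronic energy above the minimum at the reactant end of the path at ωB97M-V/def2-TZVP//B3LYP-D3(BJ)/def2-SVP in the gas phase. The path has a single stage.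

The atoms to look at once more are S4 and C2, the pair that the drawing separates. At 97% of the stretch of the path in which the bonds change, the electronic energy at B3LYP-D3(BJ)/def2-SVP in the gas phase is 22.0 kcal/mol above the minimum at the reactant end of the path, with S4-C2 at 2.87 Å (bond order 0.09). At 97% of that stretch the path is not yet at its end: the energy there lies 4.5 kcal/mol above the minimum at the product end of the path. The step has a reaction energy of 17.5 kcal/mol in electronic energy between the minima at the two ends of the path at B3LYP-D3(BJ)/def2-SVP in the gas phase.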